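The three-atom unit of `C[C:9](C)=[S+:1][O-:7]` runs from C9 through S1 to O7. C9 carries two methyl groups and is double-bonded to S1, which bears a formal positive charge, while O7 bears a formal negative charge. The partner `C[C:8]#[C:5]c1ccc(Cl)cc1` is an internal alkyne with two different ends: C8 carries a methyl group and C5 carries the chlorophenyl ring. Both ends of the three-atom unit attach to the alkyne, two new bonds form, and a five-membered ring of C9, S1, O7 and the two alkyne carbons closes. C9-S1 drops to a single bond, and the triple bond between C8 and C5 drops to a double bond.

The fork lies in which alkyne end meets which end of the three-atom unit. On path 1, C9-C8 forms and O7-C5 forms. The chlorophenyl-bearing C5 is then bonded to O7 and the methyl-bearing C8 to C9, in `C[C:8]1=[C:5](c2ccc(Cl)cc2)[O:7][S:1][C:9]1(C)C`. On path 2, C9-C5 forms and O7-C8 forms. The chlorophenyl-bearing C5 is then bonded to C9 and the methyl-bearing C8 to O7, in `CC1=C(c2ccc(Cl)cc2)C(C)(C)SO1`.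

From these structures the forecaster reasoned that C5 should carry partial positive character best through conjugation with the chlorophenyl ring. It reasoned that C9 should bond to C8 and leave O7 to close onto C5. The forecaster thought that path 2 would bring the two methyl groups on C9 into contact with the chlorophenyl ring. The forecaster expected that path 1 would have the lower barrier, and it guessed the size of the gap too.

The level is ωB97M-V/def2-TZVP//B3LYP-D3(BJ)/def2-SVP in the gas phase and the energies are given in electronic energy, unless something else is named; a barrier is counted from the separated molecules. As for the order of the two barriers, the blind forecast that path 1 would have the lower barrier does not hold: the barrier in electronic energy above the separated molecules at ωB97M-V/def2-TZVP//B3LYP-D3(BJ)/def2-SVP in the gas phase on path 2, 23.0 kcal/mol, is lower than that on path 1, 26.1 kcal/mol. The blind forecast of 3.0 kcal/mol for the gap by which path 1 would lie below the other, both barriers taken in electronic energy above the separated molecules at ωB97M-V/def2-TZVP//B3LYP-D3(BJ)/def2-SVP in the gas phase, came out 6.1 kcal/mol too large. Path 2 is favoured over path 1, of the paths computed, and the barrier in electronic energy above the separated molecules at ωB97M-V/def2-TZVP//B3LYP-D3(BJ)/def2-SVP in the gas phase of path 1 lies 3.1 kcal/mol above that of path 2.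

The products come next: the reaction energy in electronic energy between the separate, relaxed molecules of the two sides at ωB97M-V/def2-TZVP//B3LYP-D3(BJ)/def2-SVP in the gas phase on path 1, -45.0 kcal/mol, is higher than that on path 2, -46.8 kcal/mol. The barrier in electronic energy above the separated molecules at B3LYP-D3(BJ)/def2-SVP in the gas phase on path 2, 12.7 kcal/mol, is lower than that on path 1, 15.7 kcal/mol.

The reacting atoms form a ring of five atoms at each transition state. By bond order is meant the Wiberg bond order in the IAO basis, by charge the IAO charge, at B3LYP-D3(BJ)/def2-SVP. The transition state is early in both paths. The optimised structure on path 1 has 2.21 Å for C9-C8 and 2.23 Å for O7-C5 at the transition state of path 1. The saddle point of path 2 has 2.39 Å for C9-C5 and 1.98 Å for O7-C8 at the transition state of path 2.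

The charges at these two saddle points can now be compared atom by atom. The carbon with the two methyl groups comes up for comparison in the three-atom unit: the charge on C9 at the transition state of path 2, -0.09 e, and that at the transition state of path 1, -0.09 e, are about the same. The alkyne carbons carry charges of their own. The saddle point of path 1 shows a charge of -0.08 e on C8 at the transition state of path 1 and a charge of 0.02 e on C5. The saddle point of path 2 shows a charge of -0.13 e on C5 at the transition state of path 2 and a charge of 0.08 e on C8. At the oxygen end of the three-atom unit, the charge on O7 at the transition state of path 1, -0.73 e, is more negative than that at the transition state of path 2, -0.68 e.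

Does the charge on O7 at the saddle point go along with the barrier here?

In this pair the lower barrier in electronic energy above the separated molecules at ωB97M-V/def2-TZVP//B3LYP-D3(BJ)/def2-SVP in the gas phase goes with the less negative charge on O7 at the transition state.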